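`CCOC(=O)/[C:5]([C:1](C)=[O:8])=[C:9](\C)[CH3:6]`

H6-O8 has to be made and H6-C6 has to be broken in `CCOC(=O)/[C:5]([C:1](C)=[O:8])=[C:9](\C)[CH3:6]>>CCOC(=O)/[C:5](=[C:1](\C)[OH:8])[C:9](C)=[CH2:6]`. The step drawn here, read from left to right, is a [1,5] sigmatropic shift of hydrogen from a methyl group, cis to the carbonyl group, to the oxygen of an enone or enal, giving a dienol.

What is the molecule on the left? It is an enone that also carries an ethyl ester. C1-O8 is the carbonyl of the enone, and C5-C9 is its carbon-carbon double bond. The ester group stands on C5, and a methyl group stands on C1. C6 is a methyl carbon on C9, with H6 as one of its three hydrogens, and C9 bears a second methyl group.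

How are the two reacting atoms linked? From C6 a chain runs through C9, C5 and C1 to O8, and H6 changes place between the two ends of this chain of five atoms.

What is the molecule on the right? It is a dienol with the ester group on C5. O8 bears the former H6 as a hydroxyl group on C1, and C6 is a methylene end with two hydrogens.

Which bonds of the chain change as drawn? C1-O8 drops to a single bond, and C5-C1 rises to a double bond. C5-C9 drops to a single bond, and C6-C9 rises to a double bond. Each side of the arrow is one molecule, and the two are isomers.

Energies, geometries and harmonic frequencies alike come from B3LYP-D3(BJ)/def2-SVP, gas phase; the two reaction energies told here are taken between the reactant and the product, each at its lowest located minimum, as the product side's energy less the reactant side's; the class is one in which one molecule becomes another; free energies are for ideal gases at 298.15 K, each species at 1 atm. A correction of +2.1 kcal/mol leads from this step's reaction energy of 5.2 kcal/mol in electronic energy to 7.3 kcal/mol in free energy. By itself the entropy term is +1.7 kcal/mol: no molecule is gained or lost, so little free motion is traded for vibration or back; the rest of the correction, +0.4 kcal/mol, is zero-point energy and thermal enthalpy. Across all classes, over 14,077 computed steps in which one molecule becomes another (none larger than 26 non-hydrogen atoms), the median correction is 0.0 kcal/mol, four in five from -1.7 kcal/mol to +2.8 kcal/mol; so a step of no known class is estimated by its electronic reaction energy unchanged, with 2.8 kcal/mol as the margin. For the 153 steps counted in this class alone the correction has a median of +1.3 kcal/mol and spans +0.9 kcal/mol to +1.9 kcal/mol in four cases of five; this step's own correction lies over that range. With the class known, add 1.3 kcal/mol to a further step's electronic reaction energy to get the one in free energy, with a margin of 0.6 kcal/mol, that range's farthest reach from its median; a margin here is on the correction alone, not on the reaction energy's own accuracy. Worked on this step, the rule by the count of molecules keeps 5.2 kcal/mol; computed: 7.3 kcal/mol; 2.1 kcal/mol apart, inside the count's margin of 2.8 kcal/mol. The class's rule yields 5.2 kcal/mol plus 1.3 kcal/mol, that is 6.5 kcal/mol, and leaves 0.8 kcal/mol to the computed 7.3 kcal/mol: outside the class's margin of 0.6 kcal/mol; the nearer estimate is the class's.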